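We begin at the reactant end of the path and write the step on the board: `COC(=O)C[N+:6](=[CH2:8])[O-:7].N#CC[N:1]=[CH2:2]>>COC(=O)C[N:6]1[CH2:8][N:1](CC#N)[CH2:2][O:7]1`.

The step drawn here, read from left to right, is a 1,3-dipolar cycloaddition of a nitrone to an imine.

Let us read the left side slowly. The nitrone has N6 at its middle, carrying the formal positive charge. O7 is joined to N6 and carries the formal negative charge, and C8 is the methylene end, double-bonded to N6. N6 also bears a methylene that leads to the ester group. The imine is smaller: N1 is double-bonded to the methylene end C2, and N1 also bears the cyanomethyl group, which ends in the cyano group.

Now the right side. Two bonds form, C8-N1 and O7-C2. C8-N6 drops to a single bond, and so does N1-C2. Reading round the new ring as drawn, we pass N6, C8, N1, C2 and O7, and come back to N6. That ring has five atoms, three from the nitrone and two from the imine. The formal charges of the left side are gone on the right, and the ester group and the cyano group look the same on both sides of the arrow.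

One word on shape: the transition state of the calculation is endo, with the cyanomethyl group on N1 pointing to the side of N6, the dipole's middle atom.

For the walk along the path, unless the sentence names something else, read every energy as electronic energy at B3LYP-D3(BJ)/def2-SVP in the gas phase and every barrier as measured from the complex of the two partners. For the bonds, by bond order is meant the Wiberg bond order in the IAO basis, by charge the IAO charge.

We put our finger on two pairs of atoms, C8 with N1 and O7 with C2: at 4% of the stretch of the path in which the bonds change, the electronic energy at B3LYP-D3(BJ)/def2-SVP in the gas phase is 6.5 kcal/mol above the complex of the two partners, with C8-N1 at 2.64 Å (bond order 0.06), O7-C2 at 2.46 Å (0.09).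

Where does the transition state lie? The transition state is reached at 55% of the stretch of the path in which the bonds change.

How far have the two forming bonds come at that point? The two forming bonds have made 43% of their change in bond order at the transition state, on average: by that measure (under 40% early, over 60% late) it is central; where it lies on the way, in per cent of the stretch, is another measure.

And how high is that point? The calculation gives a barrier that comes to 16.2 kcal/mol in electronic energy above the complex of the two partners at B3LYP-D3(BJ)/def2-SVP in the gas phase. Right beside it stands a barrier that comes to 18.8 kcal/mol in electronic energy above the complex of the two partners at ωB97M-V/def2-TZVP//B3LYP-D3(BJ)/def2-SVP in the gas phase.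

Along the path the bonds change in one stage.

On the far side of the saddle we return to the same two pairs, C8 with N1 and O7 with C2: at 97% of the stretch of the path in which the bonds change, the electronic energy at B3LYP-D3(BJ)/def2-SVP in the gas phase is 6.0 kcal/mol below the complex of the two partners, with C8-N1 at 1.49 Å (bond order 0.94), O7-C2 at 1.59 Å (0.83).

From the point at 97% of that stretch the energy has 4.1 kcal/mol yet to fall to the minimum at the product end of the path.

For the step as a whole, the calculation gives a -10.1 kcal/mol reaction energy in electronic energy between the minima at the two ends of the path at B3LYP-D3(BJ)/def2-SVP in the gas phase.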